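Which bonds have to be made and broken? In `Brc1ccc(S[C:8]([O:3][CH2:2][CH:5]=[CH2:6])=[S:1])cc1>>Brc1ccc(S[C:8](=[O:3])[S:1][CH2:6][CH:5]=[CH2:2])cc1`, S1-C6 has to form and O3-C2 has to break.

The step drawn here, read from left to right, is a concerted [3,3] rearrangement of an O-allylic thiono compound to the S-allylic thiolo compound.

What does the reactant carry at its reacting atoms? In `[CH2:6]=[CH:5][CH2:2][O:3][C:8](=[S:1])Sc1ccc(Br)cc1`, C8 is a thiocarbonyl carbon: it has a double bond to S1, a single bond to O3, and a further single bond to a sulfur atom that bears a para-bromophenyl ring. O3 links C8 to an allyl chain. In that chain, C2 is a methylene carbon, C5 bears one hydrogen, and C6 is the terminal methylene carbon, joined to C5 by a double bond.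

Which other bonds change in the drawing? S1-C8 drops to a single bond and C8-O3 rises to a double bond. C5-C6 drops to a single bond and C2-C5 rises to a double bond.

What is new in the product? In `[CH2:2]=[CH:5][CH2:6][S:1][C:8](=[O:3])Sc1ccc(Br)cc1`, C8 is a carbonyl carbon, and S1 bears the allyl chain through C6, with C2 as the new terminal methylene end.

What ring do the reacting atoms make? At the saddle point, S1, C8, O3, C2, C5 and C6 form a ring of six atoms, a chair.

Geometries from B3LYP-D3(BJ)/def2-SVP; on them electronic energies in the gas phase, barriers from the reactant at its lowest located minimum.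

-2.2 kcal/mol: by so much this step's barrier moves from B3LYP/def2-SVP, 28.6 kcal/mol, to B3LYP-D3(BJ)/def2-SVP, 26.4 kcal/mol.

Among the 201 steps of its class computed alike the median move is -2.2 kcal/mol; between -3.5 kcal/mol and -1.0 kcal/mol lie eight of ten: this step lies inside that span.

What carries over to a next step computed alike is the barrier at B3LYP/def2-SVP plus the class's median, with an allowance of 1.3 kcal/mol, as an estimate of the barrier at B3LYP-D3(BJ)/def2-SVP: in the class itself that held for eight of ten or more of the steps.

This step's own barriers, 28.6 kcal/mol at B3LYP/def2-SVP and 26.4 kcal/mol at B3LYP-D3(BJ)/def2-SVP, differ by 2.2 kcal/mol; the class's median added gives a sum of 26.4 kcal/mol, 0.0 kcal/mol away: within the allowance.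

This step is itself among the 201 steps counted.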